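To the forecaster, the two drawn structures pictured a dipole closing onto a triple bond in a single pass. The reaction is `C1CC1[N+:1](=[CH2:7])[O-:6].FC(F)(F)[C:9]#[C:3]C(F)(F)F>>FC(F)(F)[C:9]1=[C:3](C(F)(F)F)[O:6][N:1](C2CC2)[CH2:7]1`, and partner A is `[CH2:7]=[N+:1]([O-:6])C1CC1`, which bears N1, O6 and C7, and partner B is `FC(F)(F)[C:9]#[C:3]C(F)(F)F`, which bears C3 and C9. As drawn, the new bonds are C7-C9 and O6-C3, and the product holds a ring of five atoms that carries the cyclopropyl group on N1 and a trifluoromethyl group on each of C9 and C3.

The forecaster reasoned that the two trifluoromethyl groups would pull electron density out of the alkyne, and that the cyclopropyl group on nitrogen would be a mild donor. It reasoned that partner A would therefore supply the electrons and partner B accept them. That pairing was expected to keep the barrier down, though the forecaster thought that the approach to the two trifluoromethyl groups and the bending of a linear alkyne would still cost something. On the geometry, the forecaster mistook the carbon end of the dipole for the more nucleophilic one, which in a nitrone like this is the oxygen, so the carbon-carbon contact was expected to be the tighter of the two at the saddle point. The carbon-oxygen contact was expected to stay the longer one. Finally, the forecaster judged that trading a triple bond and a dipole for two sigma bonds should release much energy, so that the saddle point should come while the fragments were still apart.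

The geometry comes before the energies. The optimised saddle point, in which the reacting atoms form a ring of five atoms, has C7-C9 measuring 2.21 Å at the transition state. For this carbon-carbon contact, the forecast of 2.15 Å for C7-C9 came out 0.06 Å too short, which counts as a hit. The other contact appears in the same structure as O6-C3 measuring 2.09 Å. The forecast of 2.35 Å for O6-C3 came out 0.26 Å too long.

The vibration that carries the system over the saddle point is a single imaginary frequency of 277i cm-1, and of the stretching of the two forming bonds in the imaginary mode, C7-C9 makes up 71%.

How far have the bonds come at this point? A convention is needed here: by bond order is meant the Wiberg bond order in the IAO basis, by charge the IAO charge, at B3LYP-D3(BJ)/def2-SVP. With that settled, C7-C9 has made 31% of its change in bond order at the transition state, and O6-C3 has made 27% of its change in bond order. In the calculation on average the two forming bonds stand at 29% of their change in bond order. As to where the saddle point lies along the path, the blind forecast that the transition state would be early holds: the transition state is early.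

The energies remain, and their convention is this: barriers are counted from the separated molecules; unless something else is named they are given in electronic energy, in the gas phase, at ωB97M-V/def2-TZVP//B3LYP-D3(BJ)/def2-SVP. The overall change is a reaction energy in electronic energy between the separate, relaxed molecules of the two sides at ωB97M-V/def2-TZVP//B3LYP-D3(BJ)/def2-SVP in the gas phase that comes to -59.8 kcal/mol. At the level of the geometry the climb can be taken apart: the 9.0 kcal/mol of electronic energy to distort partner A, the 11.4 kcal/mol of electronic energy to distort partner B and the electronic interaction energy of -23.3 kcal/mol between them add up to the barrier of -2.9 kcal/mol in electronic energy above the separated molecules at B3LYP-D3(BJ)/def2-SVP in the gas phase. The refined single-point energy yields a 2.1 kcal/mol barrier in electronic energy above the separated molecules at ωB97M-V/def2-TZVP//B3LYP-D3(BJ)/def2-SVP in the gas phase. On this height, the blind forecast of 12.0 kcal/mol for the barrier in electronic energy above the separated molecules at ωB97M-V/def2-TZVP//B3LYP-D3(BJ)/def2-SVP in the gas phase came out 9.9 kcal/mol too high.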